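Start with the groups around the reacting atoms in this drawing: `C[C:2]1=[C:8](C2CCC2)[C@H:7]2CC[C@@H:4]1[C:5]2=[O:1]>>C[C:2]1=[CH:4]CC[CH:7]=[C:8]1C1CCC1.[C-:5]#[O+:1]`. C5 is the ketone carbon, double-bonded to O1, and it bridges C7 and C4. C7 and C4 each carry one hydrogen, and a chain of two methylene groups links them. Next to them stands the ring double bond C8-C2. C8 bears the cyclobutyl group and is bonded to C7, while C2 bears the methyl group and is bonded to C4.

Which bonds must break? C7-C5 and C4-C5, and C5 leaves with O1 attached. On the right of the drawing, C7-C8 and C2-C4 are double bonds, C8-C2 is a single bond and C5-O1 is a triple bond. The ring left behind has six members. The step drawn here, read from left to right, is a cheletropic loss of carbon monoxide from a cyclic ketone to a diene.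

So how high is the barrier? Which number do you get when you change the kind of energy? And which when you keep the geometries and change the level? Unless something else is named, barriers are counted from the reactant at its lowest located minimum and given in electronic energy, in the gas phase, at ωB97M-V/def2-TZVP//B3LYP-D3(BJ)/def2-SVP. On that footing, the calculation gives a barrier of 40.4 kcal/mol above the reactant at its lowest located minimum, in electronic energy at ωB97M-V/def2-TZVP//B3LYP-D3(BJ)/def2-SVP in the gas phase.

Now walk away from the bare electronic energy, one kind at a time. The next kind brings a barrier of 38.0 kcal/mol above the reactant at its lowest located minimum, in electronic energy with zero-point energy at ωB97M-V/def2-TZVP//B3LYP-D3(BJ)/def2-SVP in the gas phase. Enthalpy comes next, with a barrier of 38.4 kcal/mol above the reactant at its lowest located minimum, in enthalpy at ωB97M-V/def2-TZVP//B3LYP-D3(BJ)/def2-SVP in the gas phase. Then you reach a barrier of 37.3 kcal/mol above the reactant at its lowest located minimum, in free energy (harmonic, 1 atm) at ωB97M-V/def2-TZVP//B3LYP-D3(BJ)/def2-SVP in the gas phase. And the low modes? Give them their own treatment and you have a barrier of 37.6 kcal/mol above the reactant at its lowest located minimum, in free energy (low modes after Grimme, 1 atm) at ωB97M-V/def2-TZVP//B3LYP-D3(BJ)/def2-SVP in the gas phase.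

What is left to vary here? The standard state is the fixed pressure or concentration at which a free energy is counted, and for dissolved molecules it is a fixed concentration. Take that concentration with the harmonic treatment and you have a barrier of 37.3 kcal/mol above the reactant at its lowest located minimum, in free energy (harmonic, 1 M) at ωB97M-V/def2-TZVP//B3LYP-D3(BJ)/def2-SVP in the gas phase. Keep the low-mode treatment and you have a barrier of 37.6 kcal/mol above the reactant at its lowest located minimum, in free energy (low modes after Grimme, 1 M) at ωB97M-V/def2-TZVP//B3LYP-D3(BJ)/def2-SVP in the gas phase.

Now hold the structures still and change the level. One set of structures, the saddle point and the minima on both sides as optimised at B3LYP-D3(BJ)/def2-SVP, gives a barrier in electronic energy above the reactant at its lowest located minimum in the gas phase of 36.7 kcal/mol at B3LYP-D3(BJ)/def2-SVP, 35.4 kcal/mol at B3LYP-D3(BJ)/6-31G(d), 43.6 kcal/mol at PBE0-D3(BJ)/def2-SVP, 42.7 kcal/mol at ωB97X-D/6-311+G(d,p) and 40.4 kcal/mol at ωB97M-V/def2-TZVP. How does each level stand against the one that made the geometries? Take them in turn. Set against B3LYP-D3(BJ)/def2-SVP, B3LYP-D3(BJ)/6-31G(d)//B3LYP-D3(BJ)/def2-SVP lowers the barrier, counted from the reactant at its lowest located minimum, by 1.3 kcal/mol; both barriers are in electronic energy in the gas phase. Next, set against B3LYP-D3(BJ)/def2-SVP, PBE0-D3(BJ)/def2-SVP//B3LYP-D3(BJ)/def2-SVP raises the barrier, counted from the reactant at its lowest located minimum, by 6.9 kcal/mol; both barriers are in electronic energy in the gas phase. Finally, set against B3LYP-D3(BJ)/def2-SVP, ωB97X-D/6-311+G(d,p)//B3LYP-D3(BJ)/def2-SVP raises the barrier, counted from the reactant at its lowest located minimum, by 6.0 kcal/mol; both barriers are in electronic energy in the gas phase.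

And where does the step lead? The path has a reaction energy of 9.5 kcal/mol between the minima at the two ends of the path, in electronic energy at B3LYP-D3(BJ)/def2-SVP in the gas phase. The step has a reaction energy of 7.6 kcal/mol between the minima at the two ends of the path, in electronic energy at ωB97M-V/def2-TZVP//B3LYP-D3(BJ)/def2-SVP in the gas phase.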